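Student: Can you walk me through what happens in this reaction, `C[C:4]#[N+:2][C-:8](c1ccc(C#N)cc1)[CH:3]=[CH2:6]>>C[C:4]1=[N:2][C:8](c2ccc(C#N)cc2)=[CH:3][CH2:6]1`?

Tutor: Let us start with what the drawing itself tells us, atom by atom. C4 carries a methyl group and is joined to N2 by a triple bond. N2 bears the formal positive charge and has two neighbours, C4 and C8. C8 bears the formal negative charge, and it carries two groups besides N2: a phenyl ring with a cyano group at its para position, and a vinyl group made of C3 and C6. C3 has one hydrogen, and C6 is a methylene end with two.

Now read the right-hand side. The product as drawn holds a five-membered ring and no formal charges. Its ring atoms are C4, N2, C8, C3 and C6, and the methyl group and the cyanophenyl ring stay where they were. Compare the two sides bond by bond. C4-C6 forms, and that is the new bond that closes the ring. C3-C6 drops to a single bond. C8-C3 rises to a double bond. C4-N2 is drawn triple on the left and double on the right.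

As drawn, from left to right, this step is a 1,5-electrocyclisation of a C-vinyl nitrile ylide.

We need one convention for every energy to come: unless something else is named, an energy here is an electronic energy at B3LYP-D3(BJ)/def2-SVP in the gas phase, and a barrier is counted from the minimum at the reactant end of the path. For the bonds, the bond orders are of Wiberg's kind, in the IAO basis.

The bond to watch is C4-C6. 25% into the stretch of the path in which the bonds change, the electronic energy at B3LYP-D3(BJ)/def2-SVP in the gas phase stands at 11.2 kcal/mol above the minimum at the reactant end of the path; C4-C6 is 2.50 Å long (bond order 0.24).

Where does the transition state lie? The transition state comes at 32% of the stretch of the path in which the bonds change.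

How high is it? Here the calculation finds a barrier of 11.6 kcal/mol in electronic energy above the minimum at the reactant end of the path at B3LYP-D3(BJ)/def2-SVP in the gas phase, with a barrier of 8.9 kcal/mol in electronic energy above the minimum at the reactant end of the path at ωB97M-V/def2-TZVP//B3LYP-D3(BJ)/def2-SVP in the gas phase beside it.

How far has the bond change come at that transition state? Judged by how far the bond change has come at the transition state, 25% (under 40% early, over 60% late), the transition state is early; the per cent of the stretch says where it lies on the way, which is another measure. The path runs in one stage.

Where along the stretch does C4-C6 reach the middle of its change? C4-C6 is half changed at 51% of the stretch of the path in which the bonds change.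

Now go on over the top of the barrier. The atoms to look at are again C4 and C6. 74% into the stretch of the path in which the bonds change, the electronic energy at B3LYP-D3(BJ)/def2-SVP in the gas phase stands at 8.5 kcal/mol below the minimum at the reactant end of the path; C4-C6 is 1.94 Å long (bond order 0.80).

At 74% of that stretch the path is not yet at its end: the energy there lies 34.0 kcal/mol above the minimum at the product end of the path. The whole step comes out with a -42.5 kcal/mol reaction energy in electronic energy between the minima at the two ends of the path at B3LYP-D3(BJ)/def2-SVP in the gas phase. B3LYP-D3(BJ)/def2-SVP puts this step's reaction energy too high: on the same geometries ωB97M-V/def2-TZVP gives -52.1 kcal/mol.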